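`CC(C)=[C:3]=[O:4].C[C:7](Cl)=[C:2]=O`

Two methyl groups sit on the carbon next to C3 in `CC(C)=[C:3]=[O:4]`, and C3 is double-bonded to O4 on its other side. In `C[C:7](Cl)=[C:2]=O` the carbon C7 bears one methyl group and one chlorine atom, and C2 stands next to it, double-bonded on its other side to an oxygen that carries no label. Both molecules are ketenes: each holds two cumulated double bonds, and in each the carbon between those two double bonds bears no other group.

The product of the step is `CC(C)=[C:3]1[O:4][C:2](=O)[C@@:7]1(C)Cl`. Its skeleton is a four-membered ring of three carbons and one oxygen, a cyclic ester. Read from the labels, C7-C3 forms and C2-O4 forms. The carbon that bears the methyl group and the chlorine in one ketene thus attaches to the carbon C3 of the other ketene, and the oxygen of that other ketene attaches to C2. C7-C2 drops to a single bond, and C3-O4 drops to a single bond. C3 keeps its double bond to the carbon with the two methyl groups, and that carbon stands outside the ring. C2 keeps its double bond to the unlabelled oxygen, as the carbonyl carbon of the ester. C7 is a ring carbon with four different neighbours, namely the methyl group, the chlorine, C2 and C3, and the product is drawn as one configuration at that centre.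

The drawings show where the bonds end up. They leave open the height of the pass between the two sides, and that is a question for the calculation.

Each number in a solvent rests on single points at the gas-phase geometries, in electronic energy at B3LYP-D3(BJ)/def2-SVP, and is set against the gas phase; the barrier is counted from the complex of the two partners; up to 0.5 kcal/mol counts as about the same. The calculation finds for this union of the two ketenes a barrier of 25.1 kcal/mol in the gas phase. Acetonitrile lowers the barrier by 0.7 kcal/mol in the conductor-like model and lowers it by 0.6 kcal/mol in SMD. Toluene lowers the barrier by 0.3 kcal/mol in the conductor-like model and lowers it by 0.4 kcal/mol in SMD: both count as about the same as in the gas phase. Between the two solvents in the conductor-like model the barrier differs by 0.4 kcal/mol, which counts as about the same. The charges are IAO charges. The labelled atoms are C3 and O4 of the ketene with two methyl groups and C7 and C2 of the ketene with the chlorine; at them C7-C3 forms, C2-O4 forms, C7-C2 drops to a single bond and C3-O4 drops to a single bond. Signs aside, the labelled atoms bear about as much charge at the transition state as at the reactant end of the path. In every 100 steps computed alike whose labelled atoms bear about as much charge, signs aside, at the transition state, acetonitrile in the conductor-like model lowers the barrier in 51, raises it in 16 and leaves it about the same in 33: this step belongs to the 51 with the lower barrier; in SMD acetonitrile lowers this step's barrier.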